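Follow the reaction `C[C:5](C)=[N+:9]=[N-:1].CC(=O)OCC[C:4]#[CH:2]>>CC(=O)OCC[C:4]1=[CH:2][C:5](C)(C)[N:9]=[N:1]1` along its path, and state where the transition state lies and how high it stands.

The reactant end holds two separate molecules. In the diazo compound `C[C:5](C)=[N+:9]=[N-:1]`, C5 carries two methyl groups and is joined by a double bond to N9, which bears the formal positive charge; N9 is joined in turn to the terminal N1, which bears the formal negative charge. In the alkyne `CC(=O)OCC[C:4]#[CH:2]`, C2 is the terminal carbon with its hydrogen, C4 is joined to it by a triple bond, and C4 carries a chain of two methylene groups that ends in the ester group.

As drawn, from left to right, this step is a 1,3-dipolar cycloaddition of a diazo compound to an alkyne.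

Two bonds form, C5-C2 and N1-C4. The first of these links the carbon of the diazo compound to the terminal carbon of the alkyne; the second links the terminal nitrogen to the carbon that bears the chain. They close a ring of five atoms, C5, N9, N1, C4 and C2, as drawn in `CC(=O)OCC[C:4]1=[CH:2][C:5](C)(C)[N:9]=[N:1]1`. In this ring, C5 keeps its two methyl groups and is bound to N9 and C2, C2 keeps its hydrogen, and C4 keeps the chain. C5-N9 drops to a single bond. C2-C4, a triple bond in the alkyne, is a double bond in the ring. N9-N1 is drawn as a double bond on both sides, and the formal charges on N9 and N1 are gone from the ring. The ester group is drawn alike on both sides.

Two conventions apply from here on. Unless something else is named, an energy here is an electronic energy at B3LYP-D3(BJ)/def2-SVP in the gas phase and a barrier is counted from the complex of the two partners. By bond order is meant the Wiberg bond order in the IAO basis.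

The pairs to look at along the path are C5 with C2 and N1 with C4. 2% into the stretch of the path in which the bonds change, the electronic energy at B3LYP-D3(BJ)/def2-SVP in the gas phase stands at 7.9 kcal/mol above the complex of the two partners; C5-C2 is 2.56 Å long (bond order 0.07), N1-C4 is 2.64 Å long (0.06).

Where does the transition state lie on the path? The transition state comes at 29% of the stretch of the path in which the bonds change.

How high does it stand? The calculation gives a 14.0 kcal/mol barrier at B3LYP-D3(BJ)/def2-SVP in the gas phase, in electronic energy, above the complex of the two partners, and beside it a 15.4 kcal/mol barrier at ωB97M-V/def2-TZVP//B3LYP-D3(BJ)/def2-SVP in the gas phase, in electronic energy, above the complex of the two partners.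

At the transition state the atoms to look at are again C5, C2, N1 and C4. 29% into the stretch of the path in which the bonds change, the electronic energy at B3LYP-D3(BJ)/def2-SVP in the gas phase stands at 14.0 kcal/mol above the complex of the two partners; C5-C2 is 2.23 Å long (bond order 0.29), N1-C4 is 2.38 Å long (0.22).

The path goes on beyond the point at 29% of that stretch: the energy there is still 64.8 kcal/mol above the minimum at the product end of the path. The step has a reaction energy of -50.8 kcal/mol at B3LYP-D3(BJ)/def2-SVP in the gas phase, in electronic energy, between the minima at the two ends of the path.

How far have the two forming bonds come at the transition state? Early or late is judged here by the bond orders: on average the two forming bonds have come 25% of their way at the transition state (early under 40%, late over 60%), which makes it early; the place on the way, in per cent of the stretch, is a second measure.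

The path runs in one stage.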